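`CC(=O)N/[CH:6]=[CH:7]/[O:5][CH2:4][CH:8]=[CH2:1]`

Take the ring of atoms in which the bonds change. At the saddle point it holds six atoms, C6, C7, O5, C4, C8 and C1, and its shape is a boat. Where do those atoms sit in the molecules themselves? Read the reaction as drawn: `CC(=O)N/[CH:6]=[CH:7]/[O:5][CH2:4][CH:8]=[CH2:1]>>CC(=O)N[C@@H:6]([CH2:1][CH:8]=[CH2:4])[CH:7]=[O:5]`.

What do you have on the left? An open chain. At one end an acetyl group sits on a nitrogen, and that nitrogen is attached to C6. C6 is double-bonded to C7, C7 carries O5, and O5 carries the methylene carbon C4. C4 is joined to C8, and C8 is double-bonded to the terminal methylene carbon C1. So the reactant holds two carbon-carbon double bonds, C6-C7 and C8-C1, with O5 and C4 in the stretch of chain between them.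

What do you have on the right? C7 is now an aldehyde carbon, double-bonded to O5. C6 carries a hydrogen, the nitrogen, C7 and C1. From C1 an allyl group runs on to C8, and C8 is double-bonded to C4, which is now the terminal carbon.

Which bonds must change to get from one drawing to the other? Go atom by atom. C6 and C1 are apart on the left and bonded on the right, so C6-C1 forms. O5 and C4 are bonded on the left and apart on the right, so O5-C4 breaks. C7-O5 rises to a double bond, and so does C4-C8. C6-C7 drops to a single bond, and so does C8-C1. Walk around the ring at the saddle point and every edge is one of these six bonds. The acetyl group and its nitrogen keep their bonds as drawn, and C6 ends up with four different groups on it.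

How high is the pass over that boat? No structure was relaxed in a solvent: each number there rests on single points at the gas-phase geometries and is set against the gas phase; energies are electronic, at B3LYP-D3(BJ)/def2-SVP, the barrier counted from the minimum at the reactant end of the path; 0.5 kcal/mol or less counts as about the same. The calculation gives this step a barrier of 27.2 kcal/mol in the gas phase. In the conductor-like model acetonitrile lowers the barrier by 0.9 kcal/mol and toluene lowers it by 0.5 kcal/mol: the second counts as about the same as in the gas phase. In SMD acetonitrile lowers the barrier by 0.7 kcal/mol and toluene lowers it by 0.5 kcal/mol: the second counts as about the same as in the gas phase. Which of the two continuum models is used, the conductor-like one or SMD, moves the barrier by no more than 0.5 kcal/mol for either solvent. Charges are IAO charges. The labelled atoms as drawn are C1, C4, O5, C6, C7 and C8, the carbons and the oxygen of the chain from C6 to C1, and at them C6-C1 forms, O5-C4 breaks, C7-O5 and C4-C8 rise to double bonds, and C6-C7 and C8-C1 drop to single bonds. Signs aside, the labelled atoms bear 0.23 e more charge at the transition state than at the reactant end of the path. Of every 100 steps computed alike whose labelled atoms bear over 0.10 e more charge, signs aside, at the transition state, acetonitrile in the conductor-like model lowers the barrier in 64, leaves it about the same in 21 and raises it in 15: this step is one of the 64 with the lower barrier; in SMD acetonitrile lowers this step's barrier.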